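The bonds to be made and broken stand in `C1COC([C:9]#[CH:2])O1.C[BH:6]C>>C[B:6](C)/[CH:2]=[CH:9]/C1OCCO1`: C2-B6 and C9-H6 form, and B6-H6 breaks. C2-C9, drawn triple on the left, is drawn double on the right. The five-membered ring with its two oxygen atoms is drawn alike on both sides. The step drawn here, read from left to right, is a hydroboration of an alkyne by a free monomeric borane, boron and hydrogen adding to one side over four centres.

Before any number, what has to be known? How high is the saddle point between the complex and the product? And when someone says "the barrier", which energy, which zero, which level and which medium are meant? Those choices have to be fixed first. Here the level is ωB97M-V/def2-TZVP//B3LYP-D3(BJ)/def2-SVP in the gas phase, energies are told in electronic energy and a barrier is measured from the complex of the two partners, save where something else is named. For the saddle point of this step, the calculation finds a barrier of 5.1 kcal/mol at ωB97M-V/def2-TZVP//B3LYP-D3(BJ)/def2-SVP in the gas phase, in electronic energy, above the complex of the two partners.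

A bare electronic energy counts no vibration. What happens once the zero-point energy is counted? With it included, the saddle point shows a barrier of 5.9 kcal/mol at ωB97M-V/def2-TZVP//B3LYP-D3(BJ)/def2-SVP in the gas phase, in electronic energy with zero-point energy, above the complex of the two partners. Next comes the enthalpy, where the same saddle point carries a barrier of 4.6 kcal/mol at ωB97M-V/def2-TZVP//B3LYP-D3(BJ)/def2-SVP in the gas phase, in enthalpy, above the complex of the two partners. And the free energy? The harmonic treatment gives a barrier of 9.4 kcal/mol at ωB97M-V/def2-TZVP//B3LYP-D3(BJ)/def2-SVP in the gas phase, in free energy (harmonic, 1 atm), above the complex of the two partners. Are the low modes open to another treatment? The one after Grimme yields a barrier of 8.0 kcal/mol at ωB97M-V/def2-TZVP//B3LYP-D3(BJ)/def2-SVP in the gas phase, in free energy (low modes after Grimme, 1 atm), above the complex of the two partners.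

The standard state of a free energy for dissolved species is the agreed reference concentration at which each species is counted. What happens on moving to it? The harmonic treatment comes to a barrier of 9.4 kcal/mol at ωB97M-V/def2-TZVP//B3LYP-D3(BJ)/def2-SVP in the gas phase, in free energy (harmonic, 1 M), above the complex of the two partners. The low modes after Grimme bring a barrier of 8.0 kcal/mol at ωB97M-V/def2-TZVP//B3LYP-D3(BJ)/def2-SVP in the gas phase, in free energy (low modes after Grimme, 1 M), above the complex of the two partners.

Everything so far rests on one level of theory. What do others make of the same geometries? Level after level on the same structures (the saddle point and the minima on both sides, from B3LYP-D3(BJ)/def2-SVP), the barrier in electronic energy above the complex of the two partners in the gas phase reads 5.1 kcal/mol at B3LYP-D3(BJ)/def2-SVP, 6.1 kcal/mol at M06-2X/6-311+G(d,p), 5.8 kcal/mol at M06-2X/def2-TZVP, 6.4 kcal/mol at ωB97X-D/6-311+G(d,p) and 5.1 kcal/mol at ωB97M-V/def2-TZVP. Each of these can be set against the level that produced the geometries. For the first, from B3LYP-D3(BJ)/def2-SVP to M06-2X/6-311+G(d,p)//B3LYP-D3(BJ)/def2-SVP the barrier, counted from the complex of the two partners, moves by 1.0 kcal/mol: the two values count as about the same; both barriers are in electronic energy in the gas phase. For the second, from B3LYP-D3(BJ)/def2-SVP to M06-2X/def2-TZVP//B3LYP-D3(BJ)/def2-SVP the barrier, counted from the complex of the two partners, moves by 0.7 kcal/mol: the two values count as about the same; both barriers are in electronic energy in the gas phase. For the third, from B3LYP-D3(BJ)/def2-SVP to ωB97X-D/6-311+G(d,p)//B3LYP-D3(BJ)/def2-SVP the barrier, counted from the complex of the two partners, rises by 1.3 kcal/mol; both barriers are in electronic energy in the gas phase.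

One question remains: how far does a surrounding continuum move the saddle point relative to the complex? Two solvents, each in two models, answer it. In the first solvent, the barrier, counted from the complex of the two partners, moves by 0.4 kcal/mol on the way from the gas phase into a conductor-like polarizable continuum model of toluene, at B3LYP-D3(BJ)/def2-SVP, in electronic energy: the two values count as about the same. In its second model, the barrier, counted from the complex of the two partners, moves by 0.7 kcal/mol on the way from the gas phase into the SMD (solvation model based on density) continuum model of toluene, at B3LYP-D3(BJ)/def2-SVP, in electronic energy: the two values count as about the same. In the other solvent, the barrier, counted from the complex of the two partners, moves by 0.8 kcal/mol on the way from the gas phase into a conductor-like polarizable continuum model of acetonitrile, at B3LYP-D3(BJ)/def2-SVP, in electronic energy: the two values count as about the same. In its second model, the barrier, counted from the complex of the two partners, falls by 1.1 kcal/mol on the way from the gas phase into the SMD (solvation model based on density) continuum model of acetonitrile, at B3LYP-D3(BJ)/def2-SVP, in electronic energy.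

Where does the step lead? The path ends with a -52.5 kcal/mol reaction energy at B3LYP-D3(BJ)/def2-SVP in the gas phase, in electronic energy, between the minima at the two ends of the path. The step shows a -49.9 kcal/mol reaction energy at ωB97M-V/def2-TZVP//B3LYP-D3(BJ)/def2-SVP in the gas phase, in electronic energy, between the minima at the two ends of the path.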